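Can you walk me through this step, `CS[C:5](=[S:3])[O:6][CH2:4][CH2:1]c1ccc(Br)cc1>>CS[C:5]([SH:3])=[O:6].Brc1ccc([CH:1]=[CH2:4])cc1`?

Gladly, and let us begin with what is drawn. C1 carries the bromophenyl ring and the hydrogen H1, and it is joined to the methylene carbon C4. C4 is bonded to O6, and O6 to C5. C5 holds a methylthio group and the doubly bonded sulfur S3. On the product side stand two molecules: the alkene that keeps the bromophenyl ring on C1, and a fragment in which C5 holds O6 by a double bond while S3 carries the former H1.

As drawn, from left to right, this step is a Chugaev elimination.

Reading the two sides against each other, H1-C1 breaks, H1-S3 forms and C4-O6 breaks. C1-C4 rises to a double bond, O6-C5 rises to a double bond, and C5-S3 drops to a single bond. The six atoms S3, C5, O6, C4, C1 and H1 make up the ring of the transition state.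

What would one foresee from these structures alone? The forecaster reasoned that all of these changes would pass through a single transition state, with no intermediate. The forecaster argued that the ring on C1 would stabilize negative charge developing there and would conjugate with the new double bond. The forecaster thought that S3 would be a soft base well suited to taking H1, and that the change to a carbonyl at C5 would drive the step. These features should put the barrier somewhat below that of a plain alkyl case. The forecaster expected the loss of H1 from C1 to come before the new bond to S3 was complete. The forecaster judged that the changes at C4 and O6 would lag and that the transition state would be late.

Now to the calculation. Unless something else is named, barriers are counted from the minimum at the reactant end of the path and given in electronic energy, in the gas phase, at B3LYP-D3(BJ)/def2-SVP. By bond order is meant the Wiberg bond order in the IAO basis, by charge the IAO charge.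

As to the shape of the path, the blind forecast that the path would run in one stage holds: the path runs in one stage.

For H1 and O6, the point at 1% of the stretch of the path in which the bonds change has an electronic energy at B3LYP-D3(BJ)/def2-SVP in the gas phase of 18.4 kcal/mol above the minimum at the reactant end of the path, with 2.23 Å for H1-S3 (bond order 0.05), 1.10 Å for H1-C1 (0.87), 1.53 Å for C4-O6 (0.85).

Where does the transition state lie? The transition state comes at 50% of the stretch of the path in which the bonds change. The blind forecast that the transition state would be late does not hold: judged by how far the bond changes have come at the transition state, 46% on average (under 40% early, over 60% late), the transition state is central; the per cent of the stretch says where it lies on the way, which is another measure.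

How high does the path reach? The calculation gives a barrier that comes to 43.6 kcal/mol in electronic energy above the minimum at the reactant end of the path at ωB97M-V/def2-TZVP//B3LYP-D3(BJ)/def2-SVP in the gas phase. The path itself carries a barrier that comes to 37.7 kcal/mol in electronic energy above the minimum at the reactant end of the path at B3LYP-D3(BJ)/def2-SVP in the gas phase. The blind forecast of 33.0 kcal/mol for the barrier in electronic energy above the minimum at the reactant end of the path at B3LYP-D3(BJ)/def2-SVP in the gas phase came out 4.7 kcal/mol too low.

Do the bonds change together or one after the other? C4-O6 has made half of its change by 46% of the stretch of the path in which the bonds change, H1-C1 has made half of its change by 53% of that stretch, and H1-S3 has made half of its change by 55% of that stretch. At the transition state, H1-S3 is less advanced than C4-O6, and C4-O6 is further along than H1-C1 at the transition state. The blind forecast that the changes at C4 and O6 would lag does not hold for C4-O6, which runs ahead of the hydrogen transfer. The blind forecast that H1-C1 would change before H1-S3 along the path stays open: the calculation does not settle it.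

For H1 and O6 once more, the point at 76% of the stretch of the path in which the bonds change has an electronic energy at B3LYP-D3(BJ)/def2-SVP in the gas phase of 25.2 kcal/mol above the minimum at the reactant end of the path, with 1.37 Å for H1-S3 (bond order 0.85), 1.77 Å for H1-C1 (0.10), 2.16 Å for C4-O6 (0.10).

The point at 76% of that stretch is not the path's end: its energy stands 22.1 kcal/mol above the minimum at the product end of the path.

The step carries a 3.1 kcal/mol reaction energy in electronic energy between the minima at the two ends of the path at B3LYP-D3(BJ)/def2-SVP in the gas phase.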